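How high is the barrier of the step `CO[c:5]1o[cH:1][cH:6][cH:8]1.Fc1cc(F)cc(C[CH:2]=[O:3])c1>>CO[C@@:5]12O[C@@H:1]([CH:6]=[CH:8]1)[O:3][C@@H:2]2Cc1cc(F)cc(F)c1` at each level of theory?

Two bonds have to be made: C5-C2 forms and C1-O3 forms, and nothing has to break outright. C2-O3 drops to a single bond, C5-C8 drops to a single bond and C6-C1 drops to a single bond, while C8-C6 rises to a double bond. C5 carries the methoxy group, and C2 is the aldehyde carbon that bears the difluorobenzyl group. The step drawn here, read from left to right, is a hetero-Diels-Alder reaction of a diene with a heterodienophile.

The saddle point and the minima on both sides were optimised at B3LYP-D3(BJ)/def2-SVP, and every other level is a single point on those geometries. The saddle point is exo, and there the reacting atoms form a ring of six atoms. What barrier does the geometry's own level give? What does each single point give? Which reaction energy stands beside each barrier?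

Unless something else is named, barriers are counted from the separated molecules and given in electronic energy, in the gas phase, at B3LYP-D3(BJ)/def2-SVP. The geometry's own level has a barrier that comes to 19.3 kcal/mol in electronic energy above the separated molecules at B3LYP-D3(BJ)/def2-SVP in the gas phase. A first single point yields a barrier that comes to 27.7 kcal/mol in electronic energy above the separated molecules at B3LYP/6-31G(d)//B3LYP-D3(BJ)/def2-SVP in the gas phase. The second returns a barrier that comes to 24.1 kcal/mol in electronic energy above the separated molecules at B3LYP-D3(BJ)/def2-TZVP//B3LYP-D3(BJ)/def2-SVP in the gas phase. Next comes a barrier that comes to 19.5 kcal/mol in electronic energy above the separated molecules at M06-2X/6-31G(d)//B3LYP-D3(BJ)/def2-SVP in the gas phase. Under the same name with another basis set, the calculation has a barrier that comes to 21.5 kcal/mol in electronic energy above the separated molecules at M06-2X/6-311+G(d,p)//B3LYP-D3(BJ)/def2-SVP in the gas phase. The last single point yields a barrier that comes to 21.4 kcal/mol in electronic energy above the separated molecules at ωB97X-D/def2-SVP//B3LYP-D3(BJ)/def2-SVP in the gas phase.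

Now the two sides of the step, product against reactants. The geometry's own level has a reaction energy of -0.4 kcal/mol in electronic energy between the separate, relaxed molecules of the two sides at B3LYP-D3(BJ)/def2-SVP in the gas phase. The first single point yields a reaction energy of 7.1 kcal/mol in electronic energy between the separate, relaxed molecules of the two sides at B3LYP/6-31G(d)//B3LYP-D3(BJ)/def2-SVP in the gas phase. The second returns a reaction energy of 5.3 kcal/mol in electronic energy between the separate, relaxed molecules of the two sides at B3LYP-D3(BJ)/def2-TZVP//B3LYP-D3(BJ)/def2-SVP in the gas phase. The third has a reaction energy of -7.7 kcal/mol in electronic energy between the separate, relaxed molecules of the two sides at M06-2X/6-31G(d)//B3LYP-D3(BJ)/def2-SVP in the gas phase. The fourth yields a reaction energy of -4.2 kcal/mol in electronic energy between the separate, relaxed molecules of the two sides at M06-2X/6-311+G(d,p)//B3LYP-D3(BJ)/def2-SVP in the gas phase. The fifth returns a reaction energy of -4.3 kcal/mol in electronic energy between the separate, relaxed molecules of the two sides at ωB97X-D/def2-SVP//B3LYP-D3(BJ)/def2-SVP in the gas phase.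

How far does each single point lie from the geometry's own level for the barrier? For the first single point, with B3LYP-D3(BJ)/def2-SVP as the reference, B3LYP/6-31G(d)//B3LYP-D3(BJ)/def2-SVP gives a barrier, counted from the separated molecules, that is 8.4 kcal/mol higher, in electronic energy in the gas phase. For the second, with B3LYP-D3(BJ)/def2-SVP as the reference, B3LYP-D3(BJ)/def2-TZVP//B3LYP-D3(BJ)/def2-SVP gives a barrier, counted from the separated molecules, that is 4.8 kcal/mol higher, in electronic energy in the gas phase. For the third, with B3LYP-D3(BJ)/def2-SVP as the reference, M06-2X/6-31G(d)//B3LYP-D3(BJ)/def2-SVP moves the barrier, counted from the separated molecules, by no more than 0.2 kcal/mol, in electronic energy in the gas phase: the two values count as about the same. For the fourth, with B3LYP-D3(BJ)/def2-SVP as the reference, M06-2X/6-311+G(d,p)//B3LYP-D3(BJ)/def2-SVP gives a barrier, counted from the separated molecules, that is 2.2 kcal/mol higher, in electronic energy in the gas phase. For the fifth, with B3LYP-D3(BJ)/def2-SVP as the reference, ωB97X-D/def2-SVP//B3LYP-D3(BJ)/def2-SVP gives a barrier, counted from the separated molecules, that is 2.1 kcal/mol higher, in electronic energy in the gas phase.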